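Note to self, read straight off the drawing: `CC[C:5]#[N+:3][O-:2].CO/[CH:1]=[CH:7]/C#N>>CC[C:5]1=[N:3][O:2][C@H:7](C#N)[C@H:1]1OC`. In the left-hand molecule, C5 carries the ethyl group and is joined by a triple bond to N3. N3 bears a formal plus charge and is joined by a single bond to O2, which bears a formal minus charge. So this molecule is a nitrile oxide, a chain of three heavy atoms, C5, N3 and O2, with formal charges on two of them. In the right-hand molecule, C1 and C7 are the two carbons of the double bond. C1 carries the methoxy group, C7 carries the cyano group, and each of them has one hydrogen.

Now walk it forward. The ends of the chain are C5 and O2, and the alkene offers two carbons. On the product side C5 is bonded to C1 and O2 is bonded to C7, so the carbon with the ethyl group meets the carbon with the methoxy group, and the oxygen meets the carbon with the cyano group. Two bonds form in this one step: C5-C1 and O2-C7. C1-C7 drops to a single bond, and C5-N3 drops to a double bond. The formal charges on N3 and O2 are gone in the product. Reading round the product gives C5, N3, O2, C7, C1 and back to C5, a ring of five atoms with one double bond, between C5 and N3. The ethyl group stays on C5, the methoxy group on C1 and the cyano group on C7. At the saddle point the reacting atoms form a ring of five atoms.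

Each number in a solvent rests on single points at the gas-phase geometries, in electronic energy at B3LYP-D3(BJ)/def2-SVP, and is set against the gas phase; the barrier is counted from the complex of the two partners; up to 0.5 kcal/mol counts as about the same. The calculation gives the step a barrier of 24.6 kcal/mol in the gas phase. Acetonitrile lowers the barrier by 2.4 kcal/mol in the conductor-like model and lowers it by 2.7 kcal/mol in SMD. Toluene lowers the barrier by 1.2 kcal/mol in the conductor-like model and lowers it by 0.8 kcal/mol in SMD. Acetonitrile leaves the barrier 1.2 kcal/mol below where toluene leaves it, both in the conductor-like model. The charges are IAO charges. The labelled atoms are C5, N3 and O2 of the chain and C1 and C7 of the alkene, and at them C5-C1 and O2-C7 form, C5-N3 drops to a double bond and C1-C7 drops to a single bond. At the transition state the labelled atoms bear 0.33 e less charge, signs aside, than at the reactant end of the path. Take 100 steps computed alike whose labelled atoms bear over 0.10 e less charge, signs aside, at the transition state: acetonitrile in the conductor-like model lowers the barrier in 31 of them, leaves it about the same in 38 and raises it in 31; this step is among the 31 with the lower barrier; in SMD acetonitrile lowers this step's barrier.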